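`CC[O:8][C:4]CC(F)(F)F.C1CC1[SiH3:5]`

How does exchanging one fluorine of the trifluoromethyl group for a hydrogen alter the insertion of a divalent carbon into a silicon-hydrogen bond?

Both reactions use the same silane, `[SiH3]C1CC1`, which carries a cyclopropyl ring on silicon, and in both an ethoxy group sits on the divalent carbon C4. The trifluoromethyl member runs as `CC[O:8][C:4]CC(F)(F)F.C1CC1[SiH3:5]>>CC[O:8][C@@H:4](CC(F)(F)F)[SiH2:5]C1CC1`. In both members C4-Si5 forms, C4-H5 forms and Si5-H5 breaks, all in the same step. The difluoromethyl member starts from `CC[O:8][C:4]CC(F)F`. The exchanged atom sits on the end carbon of the side chain. That carbon is bound to none of the reacting atoms: a methylene carbon stands between it and C4. The change thus lies two bonds from C4, on neither a reacting atom nor a neighbour of one.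

What does this change do to the barrier? How far has each bond come at each transition state? Where does each reaction end?

Unless something else is named, barriers are counted from the separated molecules and given in electronic energy, in the gas phase, at ωB97M-V/def2-TZVP//B3LYP-D3(BJ)/def2-SVP. The trifluoromethyl member has a barrier of 0.0 kcal/mol in electronic energy above the separated molecules at ωB97M-V/def2-TZVP//B3LYP-D3(BJ)/def2-SVP in the gas phase for the trifluoromethyl member. The difluoromethyl member has a barrier of -1.0 kcal/mol in electronic energy above the separated molecules at ωB97M-V/def2-TZVP//B3LYP-D3(BJ)/def2-SVP in the gas phase for the difluoromethyl member. Set side by side, the barrier in electronic energy above the separated molecules at ωB97M-V/def2-TZVP//B3LYP-D3(BJ)/def2-SVP in the gas phase of the difluoromethyl member lies 1.1 kcal/mol below that of the trifluoromethyl member.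

Now the transition states, for which the charges are IAO charges and the bond orders are of Wiberg's kind, in the IAO basis, at B3LYP-D3(BJ)/def2-SVP. The side chain that was changed hangs on C4. The bonds to ask about next are C4-Si5 and C4-H5. C4-Si5 is further along than C4-H5 at the transition state of the trifluoromethyl member, and at the transition state of the difluoromethyl member, C4-Si5 is further along than C4-H5.

Where does the breaking bond Si5-H5 stand? At the transition state of the trifluoromethyl member, C4-Si5 is further along than Si5-H5, and at the transition state of the trifluoromethyl member, Si5-H5 and C4-H5 are about equally far along. Turning to the difluoromethyl member, C4-Si5 is further along than Si5-H5 at the transition state of the difluoromethyl member, and Si5-H5 and C4-H5 are about equally far along at the transition state of the difluoromethyl member.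

How far has the bond change come overall? The three forming and breaking bonds have made 26% of their change in bond order on average at the transition state of the trifluoromethyl member, and the three forming and breaking bonds have made 21% of their change in bond order on average at the transition state of the difluoromethyl member. On the position along the path, the transition state is early in both members. For the charges and for how evenly the bonds change, the two members are about the same in the charge on C4, the charge on Si5, the charge on H5 and the synchronicity, all at the transition state.

Where does each reaction end? The reaction energy in electronic energy between the separate, relaxed molecules of the two sides at ωB97M-V/def2-TZVP//B3LYP-D3(BJ)/def2-SVP in the gas phase for the difluoromethyl member, -72.0 kcal/mol, is lower than that for the trifluoromethyl member, -64.7 kcal/mol.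

Back to the barrier, now with the method that produced the structures: the barrier in electronic energy above the separated molecules at B3LYP-D3(BJ)/def2-SVP in the gas phase for the difluoromethyl member, -3.4 kcal/mol, is lower than that for the trifluoromethyl member, -2.0 kcal/mol.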